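`CCC[C:4]#[N+:1][S-:8].N#CC[CH:7]=[CH2:6]>>CCC[C:4]1=[N:1][S:8][C@H:7](CC#N)[CH2:6]1`

`Fc1ccccc1[C:4]#[N+:1][S-:8].N#CC[CH:7]=[CH2:6]>>N#CC[C@@H:7]1[S:8][N:1]=[C:4](c2ccccc2F)[CH2:6]1`

Taken from left to right as drawn, the one reaction is a 1,3-dipolar cycloaddition of a nitrile sulfide to an alkene and so is the other.

The single change between the two structures is the group on C4: a propyl group in the propyl member, a 2-fluorophenyl group in the 2-fluorophenyl member. The left-hand side of each reaction holds two molecules. One is a nitrile sulfide, an unbranched chain of C4, N1 and S8, drawn with a triple bond between C4 and N1, a formal positive charge on N1 and a formal negative charge on S8. The other is the same alkene in both members: C6 is its methylene end, double-bonded to C7, and C7 bears a cyanomethyl group. The right-hand side of each reaction holds one molecule, built on a five-membered ring of one sulfur, one nitrogen and three carbons. The ring runs C4, N1, S8, C7, C6 and closes back on C4, and the formal charges are gone. The new bonds are C4-C6 and S8-C7. C4-N1, triple on the left, is double on the right, and C6-C7 drops to a single bond. Each of these atom pairs stays bonded. The changed group stands directly on C4, an atom whose bonds change, on both sides: at the end of the nitrile sulfide chain on the left, on a ring carbon on the right. The propyl group is attached to C4 through a methylene carbon. The 2-fluorophenyl group is attached through a carbon of its benzene ring, and its fluorine stands on the neighbouring ring carbon.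

At neither level is a structure relaxed again: reactants and products stand as optimised at B3LYP-D3(BJ)/def2-SVP; neither the kind of energy nor the medium changes: each number is an electronic reaction energy in the gas phase; a difference of 1.0 kcal/mol or less is too close to call; above that, the lower reaction energy is the more negative or less positive one; one definition serves both members: right-hand side less left-hand side, taken between the separate, relaxed molecules of the two sides.

The propyl member's reaction energy at M06-2X/def2-TZVP amounts to -45.7 kcal/mol, the 2-fluorophenyl member's to -47.8 kcal/mol, so that the 2-fluorophenyl member lies 2.1 kcal/mol lower.

The reaction energies at ωB97M-V/def2-TZVP are -51.7 kcal/mol (the propyl member) and -53.8 kcal/mol (the 2-fluorophenyl member): a difference of 2.1 kcal/mol, and the 2-fluorophenyl member lies lower.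

On paper, the 2-fluorophenyl member's reaction forwards and the propyl member's backwards add up to an exchange, whose energy is the 2-fluorophenyl member's reaction energy less the propyl member's.

Between M06-2X/def2-TZVP and ωB97M-V/def2-TZVP the shifts in reaction energy are -6.0 kcal/mol for the propyl member, -6.0 kcal/mol for the 2-fluorophenyl member: the difference stays at -2.1 kcal/mol, the same to the tenth.

From 621 reactions of this class 1,131 pairs were formed and counted: 0.4 kcal/mol is the median size of a difference's change, 6.0 kcal/mol that of a reaction energy's shift; in eight pairs out of ten the change is 0.8 kcal/mol or less; 890 pairs can be ranked at M06-2X/def2-TZVP, and at ωB97M-V/def2-TZVP the ranking is unchanged in 823, reversed in none and lost, as too close, in 67; that count includes this pair.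

Given a further pair from this class, the difference at ωB97M-V/def2-TZVP can be put equal to the one at M06-2X/def2-TZVP, a rule that is off by 0.8 kcal/mol or less eight times out of ten; of the 890 ranked pairs the ranking survives in 823; one reaction energy alone shifts by 6.0 kcal/mol in the median, at least double the 0.4 kcal/mol of a difference; whether either level is right in itself, these counts do not say.

In this pair the difference is the same to the tenth at both settings, within the rule's 0.8 kcal/mol; at M06-2X/def2-TZVP as at ωB97M-V/def2-TZVP, the lower reaction energy belongs to the 2-fluorophenyl member.

How often such an estimate holds was counted on some computed cases of the class; for further cases it may hold less often.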